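Question: for the fragmentation `[H]/[N:6]=[C:7](C)/[C:9](N(C)C)=[N:8]\[H]>>CN(C)[C:9]#[N:8].C[C-:7]=[NH2+:6]`, follow the changing bonds along the path from the reactant end to the product end, and state where the transition state lies and what the barrier is.

Answer. At the reactant end stands one molecule, `[H]/[N:6]=[C:7](C)/[C:9](N(C)C)=[N:8]\[H]`. Two imine carbons, C7 and C9, are joined by a single bond. C7 carries a methyl group and the imine nitrogen N6, which holds a hydrogen of its own. C9 carries a dimethylamino group and the imine nitrogen N8, and N8 holds the hydrogen H8. The products are two molecules, `CN(C)[C:9]#[N:8]` and `C[C-:7]=[NH2+:6]`. Reading one side against the other gives the list of changes. H8 leaves N8, so N8-H8 breaks. H8 arrives at N6, so N6-H8 forms. The link between the two imine carbons, C9-C7, breaks, and this is what turns one molecule into two. C9 keeps its dimethylamino group and is drawn with a triple bond to N8 in the cyano product. C7 keeps its methyl group and N6, is drawn with a negative formal charge, and N6, now holding two hydrogens, is drawn with a positive one.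

Three things are open. Is the hydrogen handed over in one motion, or does it leave N8 and reach N6 at separate places on the path? Where on the path does the transition state lie? How high is the barrier?

Two conventions are needed for what comes next. For the bonds, by bond order is meant the Wiberg bond order in the IAO basis, by charge the IAO charge. For the energies, barriers are counted from the minimum at the reactant end of the path; unless something else is named they are given in electronic energy, in the gas phase, at B3LYP-D3(BJ)/def2-SVP.

The place to look at the start of the stretch is H8 and its distance to each of the two nitrogens, alongside the carbon-carbon link. In the calculation, 2% into the stretch of the path in which the bonds change, the electronic energy at B3LYP-D3(BJ)/def2-SVP in the gas phase stands at 11.3 kcal/mol above the minimum at the reactant end of the path; N6-H8 is 1.98 Å long (bond order 0.05), C9-C7 is 1.62 Å long (0.91), N8-H8 is 1.03 Å long (0.85).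

Now the handover of the hydrogen itself. On this point the computed path is clear: along the path N8-H8 and N6-H8 change together. The midpoints of the two changes can be set side by side: N8-H8 reaches half of its change at 38% of the stretch of the path in which the bonds change, and N6-H8 reaches half of its change at 39% of that stretch. For the carbon-carbon link, C9-C7 reaches half of its change at 45% of that stretch.

Where is the top of the path? According to the calculation, the transition state lies at 55% of that stretch. There the same three bonds are compared with each other: at the transition state, N8-H8 and N6-H8 are about equally far along, and at the transition state, C9-C7 is less advanced than N6-H8. As for the shape of the whole profile, the path has a single stage.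

How high is that top? The path's own level yields a barrier in electronic energy above the minimum at the reactant end of the path at B3LYP-D3(BJ)/def2-SVP in the gas phase that comes to 52.1 kcal/mol. A single-point energy on the same geometries gives a barrier in electronic energy above the minimum at the reactant end of the path at ωB97M-V/def2-TZVP//B3LYP-D3(BJ)/def2-SVP in the gas phase that comes to 53.9 kcal/mol.

What remains is the product side of the saddle point, where the thing to look at is the separation of C9 from C7 and the distance of H8 from its former partner N8. On that side of the computed path, 75% into the stretch of the path in which the bonds change, the electronic energy at B3LYP-D3(BJ)/def2-SVP in the gas phase stands at 51.3 kcal/mol above the minimum at the reactant end of the path; N6-H8 is 1.05 Å long (bond order 0.77), C9-C7 is 2.35 Å long (0.21), N8-H8 is 1.79 Å long (0.11).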